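Question: for the addition of `[CH4:6]` across `[CH2:9]=[NH+:3][CH2-:4]` to give `CCNC`, how high is the barrier, and how does that number move when the level of theory is changed on fixed geometries?

Answer: the bonds change within a ring of five atoms at the saddle point, made up of C9, N3, C4, C6 and H6. Three of these atoms, C9, N3 and C4, belong to the charged partner, which is drawn with a positive formal charge on N3 and a negative one on C4. The other two, C6 and H6, come from the second partner. The labelled reaction is `[CH2:9]=[NH+:3][CH2-:4].[CH4:6]>>[CH3:9][NH:3][CH2:4][CH3:6]`. Reading it off the drawn structures, C6-H6 breaks. The carbon set free is taken up by the carbanion end, where C4-C6 forms. The hydrogen goes to the other methylene end, where C9-H6 forms. The bond C9-N3, drawn double in the reactant, drops to a single bond in the product. One molecule results from two, and all formal charges are gone.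

The saddle point and the minima beside it were optimised at B3LYP-D3(BJ)/def2-SVP, and the other levels are single points on these structures. As to conventions, what follows is electronic energy at B3LYP-D3(BJ)/def2-SVP in the gas phase wherever nothing else is named, with each barrier counted from the separated molecules.

How high is the climb at the geometry's own level? The calculation gives a 33.9 kcal/mol barrier in electronic energy above the separated molecules at B3LYP-D3(BJ)/def2-SVP in the gas phase.

What does the first of the two other functionals give? The calculation finds a 37.1 kcal/mol barrier in electronic energy above the separated molecules at M06-2X/def2-TZVP//B3LYP-D3(BJ)/def2-SVP in the gas phase. Against the starting value, going from B3LYP-D3(BJ)/def2-SVP to M06-2X/def2-TZVP//B3LYP-D3(BJ)/def2-SVP, in electronic energy in the gas phase, raises the barrier, counted from the separated molecules, by 3.2 kcal/mol.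

And the second functional? Here the calculation gives a 36.1 kcal/mol barrier in electronic energy above the separated molecules at ωB97M-V/def2-TZVP//B3LYP-D3(BJ)/def2-SVP in the gas phase. Again set against the starting value, going from B3LYP-D3(BJ)/def2-SVP to ωB97M-V/def2-TZVP//B3LYP-D3(BJ)/def2-SVP, in electronic energy in the gas phase, raises the barrier, counted from the separated molecules, by 2.3 kcal/mol.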